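`[CuH:5]<-1(<-[C:4]2N(C=CN2c2c(C)cccc2C)c2c(C)cccc2C)<-[CH2:2]=[CH:1]1[C@@H]1[C@@H](c2ccc(cc2)OC)NC(=O)O1`

Cu5-C4 stays in place on both sides of this step, and the five-membered ring with its methoxyphenyl group stays on C1, which clears the frame for your question of what actually moves. Here is the step: `[CuH:5]<-1(<-[C:4]2N(C=CN2c2c(C)cccc2C)c2c(C)cccc2C)<-[CH2:2]=[CH:1]1[C@@H]1[C@@H](c2ccc(cc2)OC)NC(=O)O1>>[Cu:5](<-[C:4]1N(C=CN1c1c(C)cccc1C)c1c(C)cccc1C)[C@@H:1]([C@H]1OC(N[C@@H]1c1ccc(cc1)OC)=O)[CH3:2]`. An arrow in the drawing shows a ligand atom that lends electrons to the metal, and arrows from neighbouring carbons stand together for one side-on hold. The step is the shift of a hydride from copper to the end carbon of a bound alkene. Read the start form first: Cu5 holds H5 and also holds the alkene C1-C2 side-on. C2 is the end carbon of that alkene, with its own pair of hydrogens, and C1 carries one hydrogen and the ring. That ring has a carbonyl carbon between its oxygen and its nitrogen, and the nitrogen keeps its hydrogen on both sides. At the start Cu5 bears a dixylyl imidazolylidene carbene. As the drawing has it, C2-H5 forms, and Cu5-H5 and Cu5-C2 break. In the end form Cu5 holds just C4 and C1, C1 has become a stereocentre, and C2 has become a methyl group that includes the former H5.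

The drawing leaves some questions open. Which way round does the addition run? The direction of addition was set by the drawing and not found by the calculation, and the direction with Cu5 on C2 is not told here. Did any other part of the molecule get a turn? No other reactive group of the molecule was tested. Which spin state applies? The complex was computed as a singlet at all three points.

Now for the numbers, and first where they come from. Both energies and geometries were obtained with the neural network potential OrbMol v2; OrbMol v2 was fitted to ωB97M-V/def2-TZVPD, and a small network trained at this level on like steps corrected geometries and energies alike. Keep your eye on H5, the atom your question is really about. Cu5-H5 passes from 1.55 Å in the first minimum to 1.60 Å in the transition structure. At the transition state C2-H5 is 1.59 Å, in the second minimum 1.09 Å. Then turn to the end carbon and its link to the metal. Cu5-C2 is 1.99 Å in the first minimum, 2.02 Å in the transition structure and 2.97 Å in the second minimum. Next, the old alkene itself. C1-C2 goes from 1.39 Å in the first minimum to 1.45 Å at the transition state and to 1.53 Å in the second minimum. The contacts that remain on copper finish the picture. Cu5-C1 is 1.96 Å in the second minimum. Cu5-C4 is 1.91 Å at the saddle point and 1.92 Å in the second minimum.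

Last come the energies. Energies are gas-phase electronic energy, measured from the starting form. From there the step crosses a 10.0 kcal/mol barrier. A single starting conformer stands behind the barrier. The step ends 23.8 kcal/mol below its start. Electronic energies include no zero-point energy, and a hydrogen moves in this step.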